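Take the structures, and as you read them, look at the groups on and beside the reacting atoms: `O=c1o[cH:3][c:2](Cl)[cH:4][cH:7]1.[CH:8]#[CH:1]>>O=C1O[C@H:3]2[C:2](Cl)=[CH:4][C@@H:7]1[CH:8]=[CH:1]2`. As drawn, from left to right, this step is a Diels-Alder reaction of a 2-pyrone with an alkyne.

What do you find at C3? One hydrogen, the ring oxygen as a neighbour, and next to it C2, which carries the chlorine. And at C7? One hydrogen again, with the ring carbonyl carbon on one side and C4 on the other. On the alkyne, C8 and C1 each carry one hydrogen. Which bonds are new? Two: C7-C8 forms and C3-C1 forms, so the two alkyne carbons join the pyrone at the carbons flanking its ester group. What happens to the bonds in between? C2-C3 drops to a single bond, C7-C4 drops to a single bond, and C4-C2 rises to a double bond, with the chlorine on C2. C8-C1, a triple bond in the alkyne, is a double bond in the product. You end with a ring of six carbons, C3, C2, C4, C7, C8 and C1, and the ester group bridges C3 and C7.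

Every structure stays as optimised in the gas phase; a solvent model changes the energy alone; barriers are told in electronic energy, at B3LYP-D3(BJ)/def2-SVP; a barrier is counted from the separated molecules. This step's barrier is 17.5 kcal/mol in the gas phase and 17.9 kcal/mol in a conductor-like polarizable continuum model of toluene, a shift of +0.4 kcal/mol with the change of medium. With 389 steps of this class counted, the barrier shifts by a median of +0.7 kcal/mol, in eight of ten steps by +0.3 kcal/mol to +1.2 kcal/mol; this step belongs to those counted and lies within that span. When a further step of the class is taken up, the barrier in the gas phase plus 0.7 kcal/mol serves as the estimate of the one in the conductor-like model of toluene; the margin that goes with the estimate is 0.5 kcal/mol, the farthest that the span runs from its median; the margin takes up the spread of the shift: how near a continuum model comes to a real solvent is another matter; the margin of this class is larger than half of its median shift (0.5 kcal/mol against 0.7 kcal/mol): in eight of ten counted steps the barrier shifts the same way, by +0.3 kcal/mol at one end and +1.2 kcal/mol at the other. Carried out on this step, the rule gives 17.5 kcal/mol plus 0.7 kcal/mol, that is 18.2 kcal/mol; computed in the conductor-like model of toluene, the barrier is 17.9 kcal/mol, a distance of 0.3 kcal/mol, inside the margin; the barrier in the gas phase, left as it is, lies 0.4 kcal/mol from the value computed in the conductor-like model of toluene.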